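`FC(F)(F)c1cccc(-[c:8]2[n:9][n:10][cH:11][n:5][n:3]2)c1.CO[C:7]#[CH:2]`

Let us begin at the board with what sits on the reacting atoms. C8 carries the aryl ring with its trifluoromethyl group, C11 carries a hydrogen, C7 carries the methoxy group and C2 carries a hydrogen. Here is the whole step as drawn: `FC(F)(F)c1cccc(-[c:8]2[n:9][n:10][cH:11][n:5][n:3]2)c1.CO[C:7]#[CH:2]>>CO[C:7]1=[CH:2][C@:8]2(c3cccc(C(F)(F)F)c3)[N:9]=[N:10][C@H:11]1[N:5]=[N:3]2`. As drawn, from left to right, this step is a Diels-Alder reaction of an azine with an alkyne. The ring that holds C8 and C11 has six atoms, and the other four are nitrogens. C8-C2 and C11-C7 are the two bonds that form, C2-C7 drops from a triple to a double bond, and in the drawn product N3-N5 and N9-N10 are double bonds and the four C-N bonds are single.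

What should we look for from these structures alone? The forecaster reasoned that the methoxy group would push electron density onto C2. It expected C2 to be the nucleophilic end of the alkyne. The forecaster argued that the four ring nitrogens would make C8 and C11 electrophilic. It expected C8-C2 to change before C11-C7. The forecaster assumed that no intermediate would form and that the second bond would close on the same slope, so the path should run in one stage. The forecaster judged that the alkyne would have to bend and that the ring nitrogens and the aryl group would still ease the climb. The forecaster thought that the transition state would be central.

Now to the calculation. Here the level is B3LYP-D3(BJ)/def2-SVP in the gas phase, energies are told in electronic energy and a barrier is measured from the complex of the two partners, save where something else is named. The bond orders are of Wiberg's kind, in the IAO basis. We look at the gap between C8 and C2 and the gap between C11 and C7: once 2% of the stretch of the path in which the bonds change lies behind, the electronic energy at B3LYP-D3(BJ)/def2-SVP in the gas phase has come to 11.6 kcal/mol above the complex of the two partners; C8-C2 measures 2.61 Å (bond order 0.05), C11-C7 measures 2.57 Å (0.05).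

Where does the transition state lie? The transition state lies at 42% of the stretch of the path in which the bonds change.

How high is that saddle point? The calculation finds a 21.3 kcal/mol barrier in electronic energy above the complex of the two partners at ωB97M-V/def2-TZVP//B3LYP-D3(BJ)/def2-SVP in the gas phase. Beside it stands a 21.0 kcal/mol barrier in electronic energy above the complex of the two partners at B3LYP-D3(BJ)/def2-SVP in the gas phase. The blind forecast of 16.0 kcal/mol for the barrier in electronic energy above the complex of the two partners at B3LYP-D3(BJ)/def2-SVP in the gas phase was 5.0 kcal/mol too low.

On the position of the saddle point, the blind forecast that the transition state would be central does not hold: the two forming bonds have made 30% of their change in bond order at the transition state, on average: by that measure (under 40% early, over 60% late) it is early; where it lies on the way, in per cent of the stretch, is another measure.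

Do the two forming bonds change one after the other? C8-C2 is half changed at 58% of the stretch of the path in which the bonds change, and C11-C7 is half changed at 53% of that stretch. The blind forecast that C8-C2 would change before C11-C7 along the path has the numbers leaning against it: they put C11-C7 ahead, though not by enough on every measure for a firm call. The forecast that the path would run in one stage holds: the path runs in one stage.

Next we look again at C8 with C2 and C11 with C7: once 73% of the stretch of the path in which the bonds change lies behind, the electronic energy at B3LYP-D3(BJ)/def2-SVP in the gas phase has come to 1.1 kcal/mol above the complex of the two partners; C8-C2 measures 1.95 Å (bond order 0.70), C11-C7 measures 1.74 Å (0.78). The point at 73% of that stretch is not the path's end: its energy stands 36.8 kcal/mol above the minimum at the product end of the path. The whole path carries a reaction energy of -35.7 kcal/mol in electronic energy between the minima at the two ends of the path at B3LYP-D3(BJ)/def2-SVP in the gas phase.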